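The forecaster saw the structures, the bonds that change, the level and the medium but no number of the calculation. The reaction as drawn is `CC[C:8](C(=O)OC)=[N+:4]=[N-:1].C[C:6]#[CH:7]>>CC[C@:8]1(C(=O)OC)[N:4]=[N:1][C:6](C)=[CH:7]1`. As drawn, from left to right, this step is a 1,3-dipolar cycloaddition of a diazo compound to an alkyne. Partner A is `CC[C:8](=[N+:4]=[N-:1])C(=O)OC`, which bears N1, N4 and C8, and partner B is `[CH:7]#[C:6]C`, which bears C6 and C7. In partner A, C8 carries the ethyl group and the ester group and is bonded to N4, and N4 is bonded to the terminal N1. In partner B, C6 carries the methyl group and C7 is the terminal carbon with its hydrogen. Bonds C8-C7 and N1-C6 form, and the atoms C8, N4, N1, C6 and C7 close a ring of five atoms. C8-N4 drops to a single bond. The ring of the product holds a double bond between N4 and N1 and a double bond between C6 and C7. C8 ends up bearing the ethyl group, the ester group, N4 and C7.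

From these structures the forecaster reasoned that the ester group would lower the frontier orbitals of the diazo unit and pull electron density from C8. It expected C8 to keep the larger nucleophilic coefficient all the same, so that C8 should reach toward the terminal carbon C7. The forecaster assumed that the methyl group on C6 would direct N1 to that internal carbon. It expected C8-C7 to be the shorter forming bond at the transition state and guessed a greater length for N1-C6. The forecaster judged a simple alkyne to be a weak partner for an ester-stabilised diazo compound. It reasoned that both linear units would have to bend on the way to the saddle point, and it guessed a barrier from that. The forecaster expected the two new bonds and the ring to make the step strongly exothermic, and it concluded that the transition state should lie early on the path.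

Now the calculation. What follows is electronic energy at ωB97M-V/def2-TZVP on geometries from B3LYP-D3(BJ)/def2-SVP in the gas phase, with each barrier counted from the separated molecules, wherever nothing else is named. The climb to the transition state is the first question. On the geometries optimised at B3LYP-D3(BJ)/def2-SVP, the saddle point's and those of the minima on both sides, the barrier in electronic energy above the separated molecules in the gas phase comes to 14.5 kcal/mol at B3LYP-D3(BJ)/def2-SVP, 18.2 kcal/mol at M06-2X/6-311+G(d,p), 20.2 kcal/mol at M06-2X/def2-TZVP, 20.7 kcal/mol at ωB97X-D/def2-TZVP and 18.1 kcal/mol at ωB97M-V/def2-TZVP. The blind forecast of 20.0 kcal/mol for the barrier in electronic energy above the separated molecules at ωB97M-V/def2-TZVP//B3LYP-D3(BJ)/def2-SVP in the gas phase proved 1.9 kcal/mol too high, which counts as a hit.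

The next question is what each partner pays in distortion on the way to that point. The electronic distortion energy of partner B at B3LYP-D3(BJ)/def2-SVP in the gas phase, 9.4 kcal/mol, is smaller than that of partner A, 20.6 kcal/mol. Against this cost stands an electronic interaction energy of -15.4 kcal/mol between the two distorted partners at the transition state at B3LYP-D3(BJ)/def2-SVP in the gas phase. Two pairings of frontier orbitals are open to the partners. The gap from the HOMO of partner A to the LUMO of partner B at B3LYP-D3(BJ)/def2-SVP, 7.7 eV, is larger than the gap from the HOMO of partner B to the LUMO of partner A at B3LYP-D3(BJ)/def2-SVP, 5.5 eV.

The optimised structure of the transition state has its reacting atoms in a ring of five atoms, and its ester carbonyl group is s-trans to the reacting C8-N4 double bond. Turning to the lengths, this structure has a C8-C7 distance of 2.20 Å at the transition state. The forecast of 2.20 Å for C8-C7 proved exactly right, which counts as a hit. The other forming bond stands at an N1-C6 distance of 2.28 Å. The forecast of 2.50 Å for N1-C6 proved 0.22 Å too long. The path ends with a C8-C7 distance of 1.50 Å at the product end of the path and an N1-C6 distance of 1.44 Å. The step as a whole comes with a reaction energy of -48.6 kcal/mol in electronic energy between the separate, relaxed molecules of the two sides at ωB97M-V/def2-TZVP//B3LYP-D3(BJ)/def2-SVP in the gas phase.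

Electronic structure gives the second view of the saddle point. Bond orders are Wiberg bond orders in the IAO basis and charges are IAO charges, at B3LYP-D3(BJ)/def2-SVP. The forming bonds carry a C8-C7 bond order of 0.31 at the transition state and an N1-C6 bond order of 0.27. Among the bonds already present, the same structure has a C8-N4 bond order of 1.23, a C7-C6 bond order of 2.53 and an N4-N1 bond order of 2.29. Between the partners, partner A has given up 0.05 e of charge at the transition state, and partner B has taken up 0.05 e of charge at the transition state. Along the path the bonds change in one stage. How far the two new bonds have come is the remaining question. C8-C7 has covered 31% of the way to its product bond order at the transition state, and N1-C6 has covered 25% of the way to its product bond order. On average the two forming bonds stand at 28% of their change in bond order, with a synchronicity of 0.90 at the transition state. The blind forecast that the transition state would be early holds: the saddle point is early.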